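The question is what the barrier of this step amounts to, given that one saddle point can be quoted as several correct numbers. The step as drawn is `C/[N+:9]([O-:3])=[CH:7]/c1cccc(C#N)c1.FC(F)C[C:5]#[CH:8]>>C[N:9]1[O:3][CH:8]=[C:5](CC(F)F)[C@H:7]1c1cccc(C#N)c1`. In the left partner, C7 bears one hydrogen and an aryl ring with a cyano group in the meta position, while N9 bears a methyl group and O3. In the alkyne, C8 bears one hydrogen and C5 bears a methylene group that ends in a difluoromethyl group. As drawn, from left to right, this step is a 1,3-dipolar cycloaddition of a nitrone to an alkyne. Two bonds form, C7-C5 and O3-C8, and a ring of five atoms closes. C7-N9 drops to a single bond, and C5-C8 drops from a triple to a double bond.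

The forecaster reasoned that the meta cyano group would make the nitrone only slightly poorer in electrons. The forecaster judged the alkyne to be essentially unactivated. Two such partners should give a mediocre frontier-orbital match. The barrier should then sit in the range typical of unactivated partners. The forecaster thought that placing C5 beside C7 would add to that barrier. The forecaster reasoned that the step should release energy because two new sigma bonds would replace two pi bonds.

Now for the calculation: here the level is ωB97M-V/def2-TZVP//B3LYP-D3(BJ)/def2-SVP in the gas phase, energies are told in electronic energy and a barrier is measured from the separated molecules, save where something else is named. For this saddle point, the calculation finds a 14.7 kcal/mol barrier at ωB97M-V/def2-TZVP//B3LYP-D3(BJ)/def2-SVP in the gas phase, in electronic energy, above the separated molecules. The blind forecast of 22.0 kcal/mol for the barrier in electronic energy above the separated molecules at ωB97M-V/def2-TZVP//B3LYP-D3(BJ)/def2-SVP in the gas phase lies 7.3 kcal/mol over the calculated value.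

The two partners also form a complex, and that minimum is a second starting point. Counted from there, the step has a 22.1 kcal/mol barrier at ωB97M-V/def2-TZVP//B3LYP-D3(BJ)/def2-SVP in the gas phase, in electronic energy, above the complex of the two partners. For the distance between the two zeros, counted from the complex of the two partners the barrier in electronic energy at B3LYP-D3(BJ)/def2-SVP in the gas phase is 9.9 kcal/mol higher than counted from the separated molecules. The depth of the complex is no sharp number here: in a double-zeta basis close partners borrow each other's basis functions, and that lowers both the complex and the transition state by a few kcal/mol against the separated molecules.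

What remains is the level of theory, with the geometries left as they are. Side by side, the barrier in electronic energy above the separated molecules in the gas phase, always with the saddle point and the minima on both sides as optimised at B3LYP-D3(BJ)/def2-SVP, comes to 9.1 kcal/mol at B3LYP-D3(BJ)/def2-SVP, 8.4 kcal/mol at B3LYP-D3(BJ)/6-31G(d), 15.6 kcal/mol at B3LYP-D3(BJ)/def2-TZVP and 14.7 kcal/mol at ωB97M-V/def2-TZVP. With B3LYP-D3(BJ)/def2-SVP as the reference, B3LYP-D3(BJ)/6-31G(d)//B3LYP-D3(BJ)/def2-SVP moves the barrier, counted from the separated molecules, by no more than 0.7 kcal/mol, in electronic energy in the gas phase: the two values count as about the same. With B3LYP-D3(BJ)/def2-SVP as the reference, B3LYP-D3(BJ)/def2-TZVP//B3LYP-D3(BJ)/def2-SVP gives a barrier, counted from the separated molecules, that is 6.5 kcal/mol higher, in electronic energy in the gas phase.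

The path ends at the product, and three energies describe that end. The step has a -37.2 kcal/mol reaction energy at B3LYP-D3(BJ)/def2-SVP in the gas phase, in electronic energy, between the minima at the two ends of the path. It also has a -40.2 kcal/mol reaction energy at ωB97M-V/def2-TZVP//B3LYP-D3(BJ)/def2-SVP in the gas phase, in electronic energy, between the minima at the two ends of the path. The last entry is a -47.6 kcal/mol reaction energy at ωB97M-V/def2-TZVP//B3LYP-D3(BJ)/def2-SVP in the gas phase, in electronic energy, between the separate, relaxed molecules of the two sides. The blind forecast of -42.0 kcal/mol for the reaction energy in electronic energy between the separate, relaxed molecules of the two sides at ωB97M-V/def2-TZVP//B3LYP-D3(BJ)/def2-SVP in the gas phase lies 5.6 kcal/mol over the calculated value.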